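I start with the drawing. The reaction is `FC(F)(F)/[CH:3]=[CH:7]/[CH:2]=[CH2:6].CN(C)C(=O)C[CH:4]=[O:8]>>CN(C)C(=O)C[C@@H:4]1[CH2:6][CH:2]=[CH:7][C@@H:3](C(F)(F)F)[O:8]1`. The diene `[CH2:6]=[CH:2]/[CH:7]=[CH:3]/C(F)(F)F` has the trifluoromethyl group on C3. Its other end, C6, is a bare methylene. The aldehyde `CN(C)C(=O)C[CH:4]=[O:8]` holds its carbonyl in C4 and O8. C4 carries a methylene, and that methylene carries a dimethylcarbamoyl group. Two bonds form: C6-C4 and C3-O8. C2-C7 gains double-bond character. C6-C2 and C7-C3 drop to a single bond, and C4-O8 drops to a single bond too. The product `CN(C)C(=O)C[C@@H]1CC=C[C@@H](C(F)(F)F)O1` has a six-membered ring with one oxygen in it.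

The second reaction keeps the same diene. Its aldehyde is `[O:8]=[CH:4]Cc1ccncc1`. One group has changed: a 4-pyridyl ring stands where the dimethylcarbamoyl group stood. The change sits on the methylene next to C4. It touches no atom that gains a bond.

What should that do? The forecaster reasoned that neither group would be conjugated with the carbonyl. It thought the effects through the bonds would be small and much alike. The forecaster argued that the difference would lie in what the flexible chain could do in space. The amide oxygen should sit near C4 and stabilize the cationic character there. The pyridyl nitrogen should lie farther off and give no directed help. The forecaster expected the dimethylcarbamoyl member to have the lower barrier. It guessed a size for the gap as well.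

The level is ωB97M-V/def2-TZVP//B3LYP-D3(BJ)/def2-SVP in the gas phase, the energies are given in electronic energy and a barrier is counted from the separated molecules, unless something else is named. On the order of the two barriers, the blind forecast that the dimethylcarbamoyl member would have the lower barrier holds: the barrier in electronic energy above the separated molecules at ωB97M-V/def2-TZVP//B3LYP-D3(BJ)/def2-SVP in the gas phase for the 4-pyridyl member, 25.5 kcal/mol, is higher than that for the dimethylcarbamoyl member, 23.4 kcal/mol. The blind forecast of 1.5 kcal/mol for the gap by which the dimethylcarbamoyl member would lie below the other, both barriers taken in electronic energy above the separated molecules at ωB97M-V/def2-TZVP//B3LYP-D3(BJ)/def2-SVP in the gas phase, came out 0.6 kcal/mol too small, which counts as a hit.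

With the 4-pyridyl ring in place of the dimethylcarbamoyl group, the barrier in electronic energy above the separated molecules at ωB97M-V/def2-TZVP//B3LYP-D3(BJ)/def2-SVP in the gas phase of the 4-pyridyl member lies 2.1 kcal/mol above that of the dimethylcarbamoyl member.

Now I go to the transition states. By bond order is meant the Wiberg bond order in the IAO basis, by charge the IAO charge, at B3LYP-D3(BJ)/def2-SVP. The changed group stands one atom from C4. The bond to ask about is C6-C4, then C3-O8. The charges on C6, C3, C4 and O8 come with them. The two members are about the same in the mean share of their change in bond order that the two forming bonds have made, the charge on C6, the charge on C3, the charge on C4, the charge on O8 and the synchronicity, all at the transition state.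

Where does the saddle point stand on the path? The transition state is central in both members.

And where does the step end? The reaction energy in electronic energy between the separate, relaxed molecules of the two sides at ωB97M-V/def2-TZVP//B3LYP-D3(BJ)/def2-SVP in the gas phase for the dimethylcarbamoyl member, -29.6 kcal/mol, and that for the 4-pyridyl member, -29.5 kcal/mol, are about the same.

One comparison remains, the same two barriers from the geometry calculation. The barrier in electronic energy above the separated molecules at B3LYP-D3(BJ)/def2-SVP in the gas phase for the 4-pyridyl member, 19.0 kcal/mol, is higher than that for the dimethylcarbamoyl member, 15.8 kcal/mol.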